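The bonds to be made and broken can be read from the atom labels of `C[Si](C)(C)C[C@H:9]1[CH:7]=[CH:4][CH2:6][O:3][C:2]1=O>>C[Si](C)(C)C/[CH:9]=[CH:7]/[CH:4]=[CH2:6].O=[C:2]=[O:3]`. C9-C2 breaks and C6-O3 breaks. No bond forms between atoms that stood apart in the reactant.

What do these two bonds hold together? The reactant is a six-membered ring of C9, C7, C4, C6, O3 and C2. C2 carries a carbonyl oxygen outside the ring and is bonded to O3, so the ring holds an ester group. C9 bears one hydrogen and the trimethylsilylmethyl group, and it is the stereocentre of the molecule. C7 and C4 share the one carbon-carbon double bond of the ring, and C6 is a methylene group between C4 and O3.

What is left when both bonds are gone? With C9-C2 and C6-O3 broken, two fragments remain. One holds C2, O3 and the carbonyl oxygen, and it is carbon dioxide. The other is an open chain of C9, C7, C4 and C6, with the trimethylsilylmethyl group still on C9.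

What becomes of the bonds that stay? C9-C7 rises to a double bond, and C4-C6 rises to a double bond. C7-C4, the double bond of the ring, drops to a single bond. The chain is now a diene with a methylene end at C6. O3-C2 rises to a double bond, and C2 carries two double bonds to oxygen in the product.

And the stereocentre? C9 is a doubly bonded carbon with one hydrogen in the diene, so the stereocentre is gone. All six bond changes belong to the same reaction step, with one saddle point between the reactant and the two products.

Each number in a solvent rests on single points at the gas-phase geometries, in electronic energy at B3LYP-D3(BJ)/def2-SVP, and is set against the gas phase; the barrier is counted from the minimum at the reactant end of the path; up to 0.5 kcal/mol counts as about the same.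

The calculation gives this step a barrier of 36.6 kcal/mol in the gas phase.

With the conductor-like model, acetonitrile lowers the barrier by 1.5 kcal/mol; toluene lowers it by 0.8 kcal/mol.

With SMD, acetonitrile lowers the barrier by 1.0 kcal/mol; toluene lowers it by 0.3 kcal/mol: the second counts as about the same as in the gas phase.

The silicon atom stands on the carbon attached to C9 and takes part in none of the six bond changes.

Which of the two continuum models is used, the conductor-like one or SMD, moves the barrier by no more than 0.5 kcal/mol for either solvent.

The carbonyl oxygen on C2 carries no label, and it is the second oxygen of the carbon dioxide as drawn.

The charges are IAO charges.

The labelled atoms as drawn are the ring atoms C9, C7, C4, C6, O3 and C2, and the bonds that change at them are C9-C2 and C6-O3, which break, C9-C7, C4-C6 and O3-C2, which rise to double bonds, and C7-C4, which drops to a single bond.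

The labelled atoms bear about as much charge, whatever its sign, at the transition state as at the reactant end of the path.

In every 100 steps computed alike whose labelled atoms bear about as much charge, signs aside, at the transition state, acetonitrile in the conductor-like model lowers the barrier in 51, raises it in 16 and leaves it about the same in 33: this step belongs to the 51 with the lower barrier; in SMD acetonitrile lowers this step's barrier.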